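The part that moves in each of these molecules is a single bond between two rings, and one ring swings about that bond against the other. The step, each time, is a biaryl-type turn through the plane. An answer reads each drawing in turn, names the rings on the axis, pairs off the atoms beside it, and only then takes up the energies. A neural network potential named OrbMol v2 produced the energies and structures. Each drawing offers four atoms beside the axis, two on each ring, and the passage through the plane brings them together in pairs.

Compound P is `Clc1s[c:1](Cl)[c:2](-[c:5]2[n:6][nH]c[c:8]2-c2[nH]c(-c3ccc(Br)cc3)c(-c3ccc(Br)cc3)[n:3]2)[cH:7]1`. Its axis C5-C2 ties a pyrazole to a thiophene with a chlorine on each carbon beside the sulfur, and the pyrazole also holds an imidazole with two bromophenyl rings. Next to the axis of compound P, N6 is bare, C8 bears an aryl ring, C7 bears a hydrogen and C1 bears a chlorine. In the flat form of compound P C8 lines up with C7, and N6 with C1.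

Compound Q is `O=C(c1sc2ccccc2c1Cl)[NH:9][n:13]1c(=O)c2ccccc2[n:16][c:12]1-[c:10]1[c:11](Cl)ccc[cH:14]1`. Its axis C12-C10 ties a quinazolinone, a benzene ring fused to a six-membered ring with two nitrogens and a carbonyl, to a chlorophenyl ring. The group on N13 is an amide, and the carbonyl on N9 leads on to a chlorobenzothiophene. Around C12-C10 of compound Q, N16 is bare, N13 bears a nitrogen substituent, C14 bears a hydrogen and C11 bears a chlorine. Going through the plane brings N13 of compound Q past C14 and N16 past C11.

Compound R is `Cc1c(-c2cn(-c3ccccc3)cn2)[n:18][n:24](-[c:20]2[cH:17]ccc[c:21]2Cl)[c:22]1-[c:19]1ccc(Cl)cc1`. Its axis N24-C20 ties a pyrazole nitrogen to a chlorophenyl ring. The same pyrazole carries a methyl group and an imidazole with a phenyl ring on one nitrogen, and C22 holds, through C19, a second chlorophenyl ring with its chlorine at the far end. Of the four atoms beside the axis of compound R, C22 bears an aryl ring, N18 is bare, C21 bears a chlorine and C17 bears a hydrogen. In the flat form of compound R C22 lines up with C17, and N18 with C21.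

With the three drawings read, how do the barriers rank, from the lowest to the highest?

The scale is gas-phase electronic energy, from the starting form. The calculation places a saddle point 2.7 kcal/mol above the start for compound P. A single starting conformer stands behind each barrier. The twist of one ring against the other of compound P reads 1° at the transition state, against about 60° before the turn and about 50° after the turn. Where C8 of compound P passes C7, the nearest approach is N3···H7 at 2.27 Å. The end of compound P lies at 0.4 kcal/mol against the start, which counts as level. Each molecule has a single located transition state here, and more may exist.

Next comes a climb of 11.1 kcal/mol to the saddle point for compound R. The angle between the two ring planes of compound R reads 0° at the saddle, against about 70° before the turn and about 70° after the turn. A turn about C22-C19 of compound R comes with the motion. At the saddle point, where C22 of compound R meets C17, C19···H17 is down to 2.20 Å. End minus start of compound R is 0.1 kcal/mol, too little to call one the lower. The potential approximates ωB97M-V with def2-TZVPD.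

Last stands a saddle point 16.9 kcal/mol above the start for compound Q. The twist about C12-C10 of compound Q reads 5° at the transition state, against about 70° before the turn and about 65° after the turn. Where N13 of compound Q passes C14, N9···H14 closes to 2.06 Å at the transition state. From the lowest barrier to the highest the order is compound P, compound R, compound Q. The step of compound Q ends 3.6 kcal/mol above its start. These are different molecules, so a gap in barrier need not come from the axis alone.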